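What does swapping the 2-furyl group for a 3,5-difluorophenyl group do to this ring closure?

Let us begin with the drawing. The 2-furyl member reacts as `F[C:4]([CH:3]=[CH2:2])=[CH2:6].c1coc(C[CH:9]=[O:7])c1>>F[C:4]1=[CH:3][CH2:2][C@H:9](Cc2ccco2)[O:7][CH2:6]1`. The diene `[CH2:2]=[CH:3][C:4](=[CH2:6])F` carries its fluorine on C4, and the aldehyde `[O:7]=[CH:9]Cc1ccco1` has a methylene group on its carbonyl carbon C9. That methylene holds the 2-furyl ring. In the other member, the aldehyde is `[O:7]=[CH:9]Cc1cc(F)cc(F)c1`, with a 3,5-difluorophenyl ring on the same methylene. Neither ring stands on an atom that gains or loses a bond; each stands one atom away from C9.

Two bonds form, C2-C9 and C6-O7. C3-C4 rises to a double bond, while C2-C3, C4-C6 and C9-O7 each drop to a single bond.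

The forecaster reasoned that the ring could act on the carbonyl only through the methylene. The forecaster expected the two fluorines to make C9 more electrophilic and O7 a better acceptor for the bond to C6. The forecaster thought the furan ring would pull less. The forecaster argued that the difluorophenyl ring should also make softer contacts with the diene. The forecaster judged that the methylene would weaken both effects. The forecaster concluded that the 3,5-difluorophenyl member would have the lower barrier, and it guessed a figure for the gap.

In the calculation, the level is ωB97M-V/def2-TZVP//B3LYP-D3(BJ)/def2-SVP in the gas phase, the energies are given in electronic energy and a barrier is counted from the separated molecules, unless something else is named. The members are compared by their exo transition states, and the endo ones are left out. The blind forecast that the 3,5-difluorophenyl member would have the lower barrier holds: the barrier in electronic energy above the separated molecules at ωB97M-V/def2-TZVP//B3LYP-D3(BJ)/def2-SVP in the gas phase for the 2-furyl member, 28.9 kcal/mol, is higher than that for the 3,5-difluorophenyl member, 27.7 kcal/mol. On the size of the gap, the blind forecast of 1.2 kcal/mol for the gap by which the 3,5-difluorophenyl member would lie below the other, both barriers taken in electronic energy above the separated molecules at ωB97M-V/def2-TZVP//B3LYP-D3(BJ)/def2-SVP in the gas phase, came out exactly right, which counts as a hit. Side by side, the barrier in electronic energy above the separated molecules at ωB97M-V/def2-TZVP//B3LYP-D3(BJ)/def2-SVP in the gas phase of the 2-furyl member lies 1.2 kcal/mol above that of the 3,5-difluorophenyl member.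

Now let us look at each member's transition state, one bond at a time. The bond orders are of Wiberg's kind, in the IAO basis and the charges are IAO charges, at B3LYP-D3(BJ)/def2-SVP. Start with C2-C9, the bond at the carbon that carries the methylene. Then take C6-O7, the bond at the carbonyl oxygen, and finally the charges on the four atoms that these two bonds join. The two members are about the same in the share of its change in bond order that C2-C9 has made, the share of its change in bond order that C6-O7 has made, the charge on C2, the charge on C6, the charge on C9 and the charge on O7, all at the transition state.

Next, consider where the saddle point lies along the path: the transition state is central in both members.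

The step ends in the two ring products, and for these, the reaction energy in electronic energy between the separate, relaxed molecules of the two sides at ωB97M-V/def2-TZVP//B3LYP-D3(BJ)/def2-SVP in the gas phase for the 3,5-difluorophenyl member, -27.7 kcal/mol, and that for the 2-furyl member, -28.2 kcal/mol, are about the same.

Finally, the barrier in electronic energy above the separated molecules at B3LYP-D3(BJ)/def2-SVP in the gas phase for the 2-furyl member, 23.8 kcal/mol, is higher than that for the 3,5-difluorophenyl member, 21.6 kcal/mol.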